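Student: In `N[C:3](N)=[N:2][CH2:7][NH2:5]>>N[C:3](N)([N:2]=[CH2:7])[NH2:5]`, how does the amino group get from one carbon to the other, and how high is the climb?

Start with what the drawing shows. In `N[C:3](N)=[N:2][CH2:7][NH2:5]` the carbon C3 carries two amino groups and a double bond to N2. N2 is joined to the methylene carbon C7, and C7 bears the amino nitrogen N5. In `N[C:3](N)([N:2]=[CH2:7])[NH2:5]` the same N5 sits on C3, which now has four single bonds to nitrogen, and C7 is a terminal methylene end with a double bond to N2. Read bond by bond: C3-N5 forms. C7-N5 breaks. C3-N2 drops to a single bond. C7-N2 rises to a double bond. The reacting atoms C3, N2, C7 and N5 form a ring of four atoms at the transition state.

What would one expect from these structures alone? A forecaster who saw only the drawings reasoned that the lone pair on N5 should attack C3 while electron density on N2 would be pushed toward C7 to expel N5. The forecaster argued that cutting N5 loose from C7 beforehand would leave a separated pair of charges with nothing to stabilise it, so it expected the new bond to run ahead of the cleavage. The forecaster thought that the small ring would offer no resting point, so the whole change should pass in one ascent with no intermediate. The forecaster judged that the product would lose the delocalisation around C3, and it expected a transition state close to the product side for that reason. The forecaster reasoned that the tight four-centre geometry and the lost delocalisation should make the barrier costly, and it thought that a good nucleophile meeting an electrophilic carbon would keep the cost in check.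

Now walk along the computed path. Two conventions come in here: unless something else is named, an energy here is an electronic energy at B3LYP-D3(BJ)/def2-SVP in the gas phase, and a barrier is counted from the minimum at the reactant end of the path, and the bond orders are of Wiberg's kind, in the IAO basis.

Look at where N5 stands relative to its two carbons at the start of the stretch: at 1% of the stretch of the path in which the bonds change the electronic energy at B3LYP-D3(BJ)/def2-SVP in the gas phase is 45.8 kcal/mol above the minimum at the reactant end of the path, with C3-N5 at 2.12 Å (bond order 0.11), C7-N5 at 1.49 Å (0.98).

Next, keep your eye on the same two distances around the middle, where N5 is held between C3 and C7: at 51% of that stretch the energy is 70.0 kcal/mol, with C3-N5 at 1.61 Å (bond order 0.77), C7-N5 at 1.72 Å (0.70).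

Where is the top? The transition state lies at 55% of the stretch of the path in which the bonds change. On its position, the blind forecast that the transition state would be late does not hold: judged by how far the bond changes have come, the transition state is central.

As for the sequence of the two bonds to N5, the forecast that C3-N5 would change before C7-N5 along the path holds: along the path C3-N5 changes before C7-N5. The forecast that the path would run in one stage holds: the path runs in one stage.

That leaves your question about the height. The calculation finds a 70.3 kcal/mol barrier in electronic energy above the minimum at the reactant end of the path at B3LYP-D3(BJ)/def2-SVP in the gas phase. An energy evaluated on the same geometries yields a 67.1 kcal/mol barrier in electronic energy above the minimum at the reactant end of the path at ωB97M-V/def2-TZVP//B3LYP-D3(BJ)/def2-SVP in the gas phase. Regarding the size of the climb, the blind forecast of 44.0 kcal/mol for the barrier in electronic energy above the minimum at the reactant end of the path at B3LYP-D3(BJ)/def2-SVP in the gas phase was 26.3 kcal/mol too low.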